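Sit down with me and look at exactly what the forecaster looked at: `Fc1ccc([N:3]=[N+:8]=[N-:6])cc1.CC(=O)OCC[C:2]#[CH:9]>>CC(=O)OCC[c:2]1[n:3](-c2ccc(F)cc2)[n:8][n:6][cH:9]1`. First, the forecaster thought that the substituents on both molecules were electronically mild. As drawn, from left to right, this step is a 1,3-dipolar cycloaddition of an azide to an alkyne. Partner A is `[N-:6]=[N+:8]=[N:3]c1ccc(F)cc1`, which bears N3, N6 and N8, and partner B is `[CH:9]#[C:2]CCOC(C)=O`, which bears C2 and C9. You can read the essentials straight off the drawing. N3 carries the fluorophenyl ring and N6 is the free end of the azide. C2 carries the side chain with the ester group and C9 carries a hydrogen. Two bonds form, N3-C2 and N6-C9. The product holds a five-membered ring, with the fluorophenyl ring and the side chain on neighbouring ring atoms.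

How high a barrier would you brace for? The forecaster reasoned that the ester group would sit two saturated carbons away from C2 and would leave the alkyne unactivated. The forecaster argued that a neutral aryl azide would get no help from a metal here. It expected the pairing of N3 with C2 to push the barrier up somewhat, because the two substituents would end up adjacent.

Which end should close in on its partner more tightly at the saddle point? In the forecaster's view, N6-C9 should be the shorter forming bond, since it would join the unencumbered azide terminus to the terminal alkyne carbon. The forecaster expected N3-C2 to stay the longer of the two, between the aryl-bearing nitrogen and the substituted carbon. And the look of the transition state? The forecaster judged that both distances would remain remote from their final ring values. It concluded that a strongly exothermic closure should give an early transition state.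

Now you open the calculation, and the costs come first. Unless something else is named, an energy here is an electronic energy at ωB97M-V/def2-TZVP on geometries from B3LYP-D3(BJ)/def2-SVP in the gas phase and a barrier is counted from the separated molecules. What does it take to bend the two partners into place and bring them together? The 21.4 kcal/mol of electronic energy to distort partner A, the 10.9 kcal/mol of electronic energy to distort partner B and the electronic interaction energy of -19.8 kcal/mol between them add up to the barrier of 12.5 kcal/mol in electronic energy above the separated molecules at B3LYP-D3(BJ)/def2-SVP in the gas phase. Next, ask what the method does to that figure. Level after level on the same structures (the saddle point and the minima on both sides, from B3LYP-D3(BJ)/def2-SVP), the barrier in electronic energy above the separated molecules in the gas phase reads 12.5 kcal/mol at B3LYP-D3(BJ)/def2-SVP, 22.4 kcal/mol at B3LYP/6-31G(d), 19.1 kcal/mol at M06-2X/6-311+G(d,p), 17.2 kcal/mol at M06-2X/6-31G(d) and 19.4 kcal/mol at ωB97M-V/def2-TZVP. The blind forecast of 25.0 kcal/mol for the barrier in electronic energy above the separated molecules at ωB97M-V/def2-TZVP//B3LYP-D3(BJ)/def2-SVP in the gas phase lies 5.6 kcal/mol over the calculated value. For the reaction as a whole, the calculation arrives at a -73.1 kcal/mol reaction energy between the separate, relaxed molecules of the two sides, in electronic energy at ωB97M-V/def2-TZVP//B3LYP-D3(BJ)/def2-SVP in the gas phase.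

Where do the forming bonds stand? Turn to the saddle point, which carries a single imaginary frequency of 438i cm-1. Its geometry has an N3-C2 distance of 2.25 Å at the transition state. The forecast of 2.30 Å for N3-C2 is 0.05 Å longer than the calculated value and counts as a hit. At the other end of the azide, the optimised structure has an N6-C9 distance of 2.09 Å. The forecast of 2.13 Å for N6-C9 is 0.04 Å longer than the calculated value and counts as a hit. The product closes the ring with an N3-C2 distance of 1.37 Å at the product end of the path and an N6-C9 distance of 1.36 Å.

What about the look of the saddle point? Bond orders are Wiberg bond orders in the IAO basis and charges are IAO charges, at B3LYP-D3(BJ)/def2-SVP. There you read N3-C2 with a bond order of 0.25 at the transition state and N6-C9 with a bond order of 0.35. N3-C2 stands at 20% of its change in bond order, and N6-C9 stands at 26% of its change in bond order. The two forming bonds have made 23% of their change in bond order on average. The blind forecast that the transition state would be early holds: the saddle point is early.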